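The forecaster thought at once of a four-centre exchange of oxygen atoms. The structures themselves say this much. In `C=[CH:7][O:6][C@:4](C)(N)[OH:8]` the carbon C4 carries a methyl group, an amino group, the hydroxyl oxygen O8 and, through O6, a vinyl group whose attached carbon is C7. The products are `C[C:4](N)=[O:6]` and `C=[CH:7][OH:8]`. To get there, C7-O8 forms, C7-O6 breaks and C4-O8 breaks, while C4-O6 rises to a double bond. The reacting atoms C4, O6, C7 and O8 close a ring of four atoms at the transition state.

The forecaster reasoned that a ring of this size would give poor orbital overlap, so that the intrinsic barrier should be high. It reasoned further that the lone pair of the amino group could feed into C4 while the hydroxyl oxygen departs, which should ease the positive charge expected there. The vinyl double bond was mistakenly thought to lie next to C7 and to spread out whatever charge would develop at that carbon during the substitution; C7 is in fact part of that double bond, vinylic rather than allylic. The forecaster expected the making of the amide carbonyl to pull the barrier down somewhat from the worst cases of such shifts. On the look of the saddle point, the forecaster argued that the release of energy on forming the amide should keep the transition state from being late. It pictured the making and the breaking at O8 as roughly symmetric, with two partial bonds of alike length, and from this it concluded that the geometry would be central.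

Now the optimised saddle point, beginning with the new bond. The structure has a C7-O8 distance of 1.69 Å at the transition state, against a C7-O8 distance of 1.36 Å at the product end of the path. The blind forecast of 1.95 Å for C7-O8 at the transition state is 0.26 Å longer than the calculated value. The bond from the same oxygen to the tetrahedral carbon starts from a C4-O8 distance of 1.39 Å at the reactant end of the path, and the saddle point shows a C4-O8 distance of 1.62 Å at the transition state. For this second contact of O8, the forecast of 2.00 Å for C4-O8 is 0.38 Å longer than the calculated value. The remaining breaking bond goes from a C7-O6 distance of 1.36 Å at the reactant end of the path to a C7-O6 distance of 1.78 Å at the transition state. The motion across the saddle point belongs to a single imaginary frequency of 762i cm-1, and in it C7-O8 makes up 41% of the stretching of the three forming and breaking bonds in the imaginary mode.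

How far has each bond come at that point? A convention is needed for this: by bond order is meant the Wiberg bond order in the IAO basis, by charge the IAO charge, at B3LYP-D3(BJ)/def2-SVP. In these terms C7-O8 has made 54% of its change in bond order at the transition state, and C7-O6 has made 53% of its change in bond order. For the third bond, C4-O8 has made 38% of its change in bond order. The carbonyl in the making appears as C4-O6 with a bond order of 1.15. On average the three forming and breaking bonds stand at 48% of their change in bond order. As to where the saddle point lies along the path, the blind forecast that the transition state would be central holds: the saddle point is central.

The height of the saddle point remains. For the energies, barriers are counted from the minimum at the reactant end of the path; unless something else is named they are given in electronic energy, in the gas phase, at ωB97M-V/def2-TZVP//B3LYP-D3(BJ)/def2-SVP. The calculation finds a reaction energy of -7.6 kcal/mol in electronic energy between the minima at the two ends of the path at ωB97M-V/def2-TZVP//B3LYP-D3(BJ)/def2-SVP in the gas phase. The climb to the four-membered ring is a barrier in electronic energy above the minimum at the reactant end of the path at ωB97M-V/def2-TZVP//B3LYP-D3(BJ)/def2-SVP in the gas phase that comes to 66.9 kcal/mol. The blind forecast of 44.0 kcal/mol for the barrier in electronic energy above the minimum at the reactant end of the path at ωB97M-V/def2-TZVP//B3LYP-D3(BJ)/def2-SVP in the gas phase lies 22.9 kcal/mol under the calculated value.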